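`CS[C:3](=[S:4])[O:8][CH2:7]/[CH:5]=[CH:6]/[N+](=O)[O-]`

We start with the ring of six atoms in which the bonds change: S4, C3, O8, C7, C5 and C6. Here is the step on the board: `CS[C:3](=[S:4])[O:8][CH2:7]/[CH:5]=[CH:6]/[N+](=O)[O-]>>CS[C:3]([S:4][C@H:6]([N+](=O)[O-])[CH:5]=[CH2:7])=[O:8]`. The step drawn here, read from left to right, is a [3,3] rearrangement of an O-allylic thiono compound to the S-allylic thiolo compound, drawn as one step.

Let us read the left side. C3 carries the methylsulfanyl group, a double bond to S4 and a single bond to O8. O8 is joined to the methylene carbon C7, C7 is joined to C5, and C5 is double-bonded to C6, which bears the nitro group. S4 and C6 share no bond on this side, and that gap is what keeps the six atoms an open chain.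

Now the right side. S4 is bonded to C6 and to C3, and O8 is bonded to C3 alone, by a double bond. C7 and C5 share a terminal double bond, and C5 is singly bonded to C6. C6 carries the nitro group, a hydrogen, S4 and C5. The three carbons C7, C5 and C6 stay in a row on both sides; O8 holds C7 on the left, and S4 holds C6 on the right.

So S4-C6 forms and O8-C7 breaks. As drawn, C3-O8 rises to a double bond, C7-C5 rises to a double bond, S4-C3 drops to a single bond and C5-C6 drops to a single bond. In the calculation, the six atoms lie in a boat at the transition state, roughly as in the boat form of cyclohexane and not as in its chair form. The path has a single stage.

Two conventions come in here. Unless something else is named, barriers are counted from the minimum at the reactant end of the path and given in electronic energy, in the gas phase, at B3LYP-D3(BJ)/def2-SVP. Bond orders are Wiberg bond orders in the IAO basis and charges are IAO charges.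

We keep our eyes on S4 and C6, and on O8 and C7. 2% of the way along the stretch of the path in which the bonds change, the electronic energy at B3LYP-D3(BJ)/def2-SVP in the gas phase lies 17.3 kcal/mol above the minimum at the reactant end of the path; S4-C6 measures 2.78 Å (bond order 0.05), O8-C7 measures 1.49 Å (0.85).

Where does the transition state lie? The transition state comes at 37% of the stretch of the path in which the bonds change.

How high does it stand? The calculation gives a 28.5 kcal/mol barrier above the minimum at the reactant end of the path, in electronic energy at B3LYP-D3(BJ)/def2-SVP in the gas phase, and beside it stands a 34.8 kcal/mol barrier above the minimum at the reactant end of the path, in electronic energy at ωB97M-V/def2-TZVP//B3LYP-D3(BJ)/def2-SVP in the gas phase.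

How far have S4-C6 and O8-C7 changed there? At the transition state the two forming and breaking bonds stand, on average, at 44% of their change in bond order; under 40% counts as early and over 60% as late, so it is central; the per cent of the stretch measures something else, the place on the way.

We look once again at S4 and C6, and at O8 and C7. 37% of the way along the stretch of the path in which the bonds change, the electronic energy at B3LYP-D3(BJ)/def2-SVP in the gas phase lies 28.5 kcal/mol above the minimum at the reactant end of the path; S4-C6 measures 2.55 Å (bond order 0.31), O8-C7 measures 1.94 Å (0.40).

From the point at 37% of that stretch the energy has 33.8 kcal/mol yet to fall to the minimum at the product end of the path. The step as a whole comes with a reaction energy that comes to -5.3 kcal/mol between the minima at the two ends of the path, in electronic energy at B3LYP-D3(BJ)/def2-SVP in the gas phase.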